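Look at the reactant first, `C[C:5](/[CH:1]=[CH:9]\[CH:4]=[CH2:7])=[CH2:2]`. What sits on the reacting atoms? C7 and C2 are both plain methylene ends, and C5, the neighbour of C2, carries the one methyl group. The product is `C[C:5]1=[CH:1][CH:9]=[CH:4][CH2:7][CH2:2]1`, a six-membered ring. The bond C7-C2 forms. C7-C4, C9-C1 and C5-C2 each drop to a single bond, while C4-C9 and C1-C5 each rise to a double bond.

How high would you set the climb with no computer at hand? The forecaster reasoned that the methyl group carries no part of the new bond and should disturb the barrier only slightly. It reasoned that both ends are unsubstituted, so the barrier should be the usual one for a six-electron ring closure. For the energy balance, the forecaster argued that trading one pi bond for a sigma bond should release energy, and it thought that some lost conjugation would take a part of that back.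

Now you need an energy, and with it a convention: what follows is electronic energy at ωB97M-V/def2-TZVP on geometries from B3LYP-D3(BJ)/def2-SVP in the gas phase wherever nothing else is named, with each barrier counted from the reactant at its lowest located minimum. The saddle point then stands as a 29.0 kcal/mol barrier in electronic energy above the reactant at its lowest located minimum at ωB97M-V/def2-TZVP//B3LYP-D3(BJ)/def2-SVP in the gas phase. The blind forecast of 30.0 kcal/mol for the barrier in electronic energy above the reactant at its lowest located minimum at ωB97M-V/def2-TZVP//B3LYP-D3(BJ)/def2-SVP in the gas phase lies 1.0 kcal/mol over the calculated value and counts as a hit. On the balance between the two sides: the blind forecast of -16.0 kcal/mol for the reaction energy in electronic energy between the separate, relaxed molecules of the two sides at ωB97M-V/def2-TZVP//B3LYP-D3(BJ)/def2-SVP in the gas phase lies 6.7 kcal/mol over the calculated value.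

Is that the only figure you can quote for this saddle point? It is one of several kinds. Zero-point energy is the vibrational energy that a molecule keeps even in its lowest vibrational state. For that step, going from electronic energy to electronic energy with zero-point energy at B3LYP-D3(BJ)/def2-SVP in the gas phase moves the barrier, counted from the reactant at its lowest located minimum, by 0.7 kcal/mol, which counts as about the same. Next in line is the thermal correction, where going from electronic energy to enthalpy at B3LYP-D3(BJ)/def2-SVP in the gas phase lowers the barrier, counted from the reactant at its lowest located minimum, by 1.1 kcal/mol. What does the free energy look like? In the harmonic treatment you get a 28.7 kcal/mol barrier in free energy (harmonic, 1 atm) above the reactant at its lowest located minimum at ωB97M-V/def2-TZVP//B3LYP-D3(BJ)/def2-SVP in the gas phase. Treat the low modes differently and the calculation returns a 28.7 kcal/mol barrier in free energy (low modes after Grimme, 1 atm) above the reactant at its lowest located minimum at ωB97M-V/def2-TZVP//B3LYP-D3(BJ)/def2-SVP in the gas phase. Change the standard state as well, and you arrive at a 28.7 kcal/mol barrier in free energy (low modes after Grimme, 1 M) above the reactant at its lowest located minimum at ωB97M-V/def2-TZVP//B3LYP-D3(BJ)/def2-SVP in the gas phase.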